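Read the reactant `[H]/N=[C:8](/[N:4](C)[C:5](=C)N)[N:6](C)N` as drawn. C8 is the centre of a guanidine unit: it carries an imine nitrogen with one hydrogen, the nitrogen N4 and the nitrogen N6. N4 bears a methyl group and the carbon C5. C5 in turn has a terminal methylene group and an amino group. N6 bears a methyl group and an amino group. The products are `C[N:4]=[C:8]=N` and `C=[C:5](N)[N:6](C)N`. Setting the two sides next to each other, N6-C5 forms, N4-C5 breaks and N6-C8 breaks. N4, C8, N6 and C5 are the reacting atoms, and at the saddle point they make a ring of four atoms.

The forecaster reasoned that the lone pair on N4 could push toward C8 as N6 departs. It reasoned that the cumulated product being made would help the cleavage of N6-C8. The amino group on N6 was thought to make N6 a better nucleophile toward C5, while the forecaster thought that C5 would resist attack with its amino and methylene groups. The forecaster concluded that N6-C8 would be further along than N6-C5 at the saddle point. It expected N6-C8 to be stretched beyond a normal bond and N6-C5 to be still long. For the barrier the forecaster assumed a value typical of a thermal four-centre shift that has no strong push.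

The RGD1 data set reports no path followed from this saddle point at a DFT level; it assigned the saddle point to this reaction with a trained classifier. The saddle point and the energies are the set's: electronic energies at B3LYP-D3/TZVP in the gas phase, each side as the set optimised it, each molecule on its own. Ours, at B3LYP-D3(BJ)/def2-SVP on the set's geometries, are the bond orders (Wiberg, IAO basis) and the IAO charges.

How long are the three bonds in the four-membered ring? The optimised saddle point shows N6-C5 at 1.80 Å and N4-C5 at 1.88 Å and N6-C8 at 1.52 Å at the transition state. On the new bond, the forecast of 2.05 Å for N6-C5 came out 0.25 Å too long. The forecast of 1.90 Å for N6-C8 came out 0.38 Å too long. The bond orders say how much each bond has changed: N6-C5 has made 52% of its change in bond order, N4-C5 has made 58% of its change in bond order, and N6-C8 has made 22% of its change in bond order. Among the two breaking bonds, at the transition state, N6-C8 is less advanced than N4-C5. The fourth side of the ring has a bond order of 1.37 for N4-C8 at the transition state. As for N6-C8 against N6-C5, the blind forecast that N6-C8 would be further along than N6-C5 at the transition state has the numbers leaning against it: they put N6-C5 ahead, though not by enough on every measure for a firm call. This is a central transition state.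

Now the energies. The calculation gives a barrier of 63.3 kcal/mol above the reactant. The blind forecast of 40.0 kcal/mol for the barrier came out 23.3 kcal/mol too low. Comparing the two sides yields a 17.6 kcal/mol reaction energy. For the way back there is a reverse barrier above the separate products that comes to 45.7 kcal/mol.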